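The bonds that have to be made and broken are named by the labels on the reacting atoms: `C[C:9]#[N+:7][S-:8].CC(=O)O[C:3]1=[CH:5]CCC1>>CC(=O)O[C@@:3]12CCC[C@@H:5]1[S:8][N:7]=[C:9]2C`. The step drawn here, read from left to right, is a 1,3-dipolar cycloaddition of a nitrile sulfide to an alkene. Two bonds form, C9-C3 and S8-C5, and no bond breaks outright; C9-N7 and C3-C5 each give up one bond order in the same step.

The nitrile sulfide `C[C:9]#[N+:7][S-:8]` is a chain of three reacting atoms, C9, N7 and S8, with a methyl group on C9. C9 is joined to N7 by a triple bond, N7 carries the formal positive charge, and the terminal atom S8 carries the formal negative charge. The new bonds are made at the two ends of this chain, C9 and S8; N7, between them, forms no new bond.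

The alkene `CC(=O)O[C:3]1=[CH:5]CCC1` is a cyclopentene, a five-membered carbon ring with C3-C5 as its double bond. C3 bears an acetate group through oxygen and is also bonded to a ring methylene. C5 bears one hydrogen and is bonded to the ring methylene at the other end of the alkene. The two alkene carbons are therefore differently substituted, and the drawn step joins the acetate-bearing C3 to C9 and the hydrogen-bearing C5 to S8. The acetate group itself keeps all its bonds.

In the product `CC(=O)O[C@@:3]12CCC[C@@H:5]1[S:8][N:7]=[C:9]2C`, C9-C3 and S8-C5 close a new five-membered ring of C3, C5, S8, N7 and C9, fused to the carbon ring along C3-C5, now a single bond. C9-N7 is a double bond in this ring, and the formal charges are gone. C3 now bears no hydrogen, and C5 bears sulfur and its hydrogen; both are drawn as stereocentres.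

In this class two molecules meet at the saddle point; level, geometries and harmonic frequencies: B3LYP-D3(BJ)/def2-SVP; ideal gases, 298.15 K, 1 atm each; barriers count from the separated molecules. Added here are the changes in zero-point energy and thermal enthalpy and the entropy term, which is minus the temperature times the change in entropy. This reaction's barrier: 6.5 kcal/mol in electronic energy, 19.6 kcal/mol in free energy; the correction is +13.1 kcal/mol. By itself the entropy term is +12.6 kcal/mol: two molecules that moved freely are one unit at the saddle point, and that motion is now vibration. Four in five of 491 counted reactions of the class show a correction from +12.2 kcal/mol to +14.8 kcal/mol, median +13.3 kcal/mol; here it lies inside that range. A margin of 1.5 kcal/mol around the electronic barrier plus 13.3 kcal/mol took in at least four in five of these reactions: keep it for a further reaction. This reaction's own sum, 19.8 kcal/mol, misses the computed 19.6 kcal/mol by 0.2 kcal/mol: inside the margin.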